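The bonds that have to be made and broken are read from the labelled reaction: `CC(C)(C)[C@@H:9]([CH:3]=[CH2:2])[O:7][C:4](C(F)(F)F)=[NH:8]>>CC(C)(C)/[CH:9]=[CH:3]/[CH2:2][NH:8][C:4](C(F)(F)F)=[O:7]`. The step drawn here, read from left to right, is a [3,3]-sigmatropic rearrangement of an allylic imidate to an amide (the Overman type). One new bond joins N8 to C2, and O7-C9 breaks. Four further bonds change order: C4-O7 rises to a double bond, N8-C4 drops to a single bond, C9-C3 rises to a double bond, and C3-C2 drops to a single bond. Neither side of the reaction holds a ring as drawn. In the reactant, C9 is a stereocentre carrying one hydrogen, a tert-butyl group, the oxygen O7 and the vinyl carbon C3. That vinyl group consists of C3, which bears one hydrogen, double-bonded to the terminal methylene carbon C2. O7 links C9 to the imidate carbon C4, which bears a trifluoromethyl group and a double bond to N8, and N8 carries one hydrogen. The reacting atoms thus run as one chain from N8 through C4, O7, C9 and C3 to C2, and the new bond links the two ends of that chain. At the saddle point these six atoms form a ring, a chair. The product carries an amide: N8, with its hydrogen, now links C2 to C4, and C4 bears O7 as the carbonyl oxygen beside the trifluoromethyl group. C9 is no stereocentre in the product but an alkene carbon bearing the tert-butyl group and one hydrogen, its double bond to C3 drawn trans, and C2 is a methylene carbon between C3 and N8. The geometries come from B3LYP-D3(BJ)/def2-SVP; the barriers, electronic energies in the gas phase, count from the reactant at its lowest located minimum. +5.4 kcal/mol: by so much this step's barrier moves from B3LYP-D3(BJ)/def2-SVP, 29.3 kcal/mol, to ωB97M-V/def2-TZVP, 34.7 kcal/mol. Its class, 85 steps computed alike, has a median of +5.4 kcal/mol for that change, with eight of ten from +4.3 kcal/mol to +6.4 kcal/mol: this step lies inside that span. In eight of ten or more of these steps the class's median, added to the barrier at B3LYP-D3(BJ)/def2-SVP, gave the barrier at ωB97M-V/def2-TZVP to within 1.1 kcal/mol: on a next step of the class computed alike allow for that much. On this step itself 29.3 kcal/mol with the median added gives 34.7 kcal/mol, 0.0 kcal/mol from the 34.7 kcal/mol at ωB97M-V/def2-TZVP: within that allowance; with nothing added the two barriers lie 5.4 kcal/mol apart; this step is itself among the 85 steps counted.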